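At the transition state of this step, do the two alkene carbons of the substrate stand at equal distance from their new partners?

The reaction as drawn is `c1ccc(/[CH:5]=[CH:1]/C(NCc2c(Cl)cccc2)=O)cc1.[CH:3]1[CH:2]=[CH:9]C[CH:7]=1.FC(c1cc(C(F)(F)F)cc(NC(NC2CCCCC2)=S)c1)(F)F>>c1ccc(CNC([C@@H:1]2[C@H:5]([C@H:7]3C[C@@H:9]2[CH:2]=[CH:3]3)c2ccccc2)=O)c(Cl)c1.FC(c1cc(cc(c1)C(F)(F)F)NC(NC1CCCCC1)=S)(F)F`.

Read left to right, the step is a Diels-Alder reaction of an unsaturated carbonyl compound with a thiourea beside it.

Read the drawing atom by atom. In the substrate, C1 and C5 are the alkene carbons. C1 carries the amide carbonyl, whose nitrogen bears a benzyl group with a chlorine on its ring, and C5 carries a phenyl ring. In the cyclopentadiene, C7-C3 and C2-C9 are the double bonds of the ring, joined through the single bond C3-C2, and the methylene carbon of the ring links C7 and C9. The aryl cyclohexyl thiourea, with two trifluoromethyl groups on its aryl ring and a cyclohexyl group on its other nitrogen, appears unchanged on both sides of the arrow.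

Now compare the two sides of the arrow. In the product, C5-C7 and C1-C9 are new bonds. C1-C5 turns into a single bond, and so do C7-C3 and C2-C9, while C3-C2 turns into a double bond. The methylene carbon now bridges C7 and C9.

That leaves several open questions. The phenyl ring stands on C5 and the amide carbonyl on C1: which of these two carbons has the shorter new bond at the saddle point? How much double-bond character is left in the old double bonds there, and how much has C3-C2 picked up? How large is the barrier, and where does the energy of the product lie?

Bond orders are Wiberg values, from GFN2-xTB. OrbMol v2 (a neural network potential) gave both energies and geometries. The potential was built to copy ωB97M-V/def2-TZVPD. Energies and geometries both carry a correction from a small network taught on similar steps at the potential's target DFT level.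

On the distances, C5-C7 in the transition structure, 2.10 Å, is shorter than C1-C9, 2.29 Å. The two new bonds carry a bond order of 0.37 for C5-C7 at the transition state and a bond order of 0.28 for C1-C9. On the substrate side stands a bond order of 1.41 for C1-C5. The ring of the cyclopentadiene shows a bond order of 1.43 for C7-C3, a bond order of 1.41 for C3-C2 and a bond order of 1.48 for C2-C9. For scale, the product has a C5-C7 separation of 1.57 Å at the product end of the path and C1-C9 at 1.56 Å at the product end.

What does the climb cost? Counting starts at the reactant-side minimum, in gas-phase electronic energy; at the start of the path the molecules lie together as one complex. The calculation shows a barrier of 19.1 kcal/mol. And the product side? For the whole step the computation returns a -23.7 kcal/mol reaction energy from the first minimum to the last, with the products together as one complex. Just one starting conformer and arrangement of the partners was followed. The drawing leaves out a hydrogen bond from a hydrogen on nitrogen of the aryl cyclohexyl thiourea to a carbonyl oxygen, present at all three points. The drawing leaves out a hydrogen bond from another hydrogen on nitrogen of the aryl cyclohexyl thiourea to a carbonyl oxygen, present at the saddle point and at the end. The carbonyl group on the alkene lies under the diene (endo), and the other approach is not told here.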